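`C[Si](C)(C)[C@H:8]1[CH:3]=[CH:4][O:1]1>>C[Si](C)(C)/[CH:8]=[CH:3]\[CH:4]=[O:1]`

`Brc1ccc([C@@H:8]2[CH:3]=[CH:4][O:1]2)cc1>>Brc1ccc(/[CH:8]=[CH:3]\[CH:4]=[O:1])cc1`

Read from left to right, both reactions drawn here are of one class: each is a four-electron ring opening of a 2H-oxete.

The single change between the two structures is the group on C8: the trimethylsilyl member carries a trimethylsilyl group there, and the 4-bromophenyl member carries a 4-bromophenyl group, a benzene ring with bromine opposite its point of attachment. Each reactant is a four-membered ring of O1, C4, C3 and C8, with a double bond between C3 and C4. C8 is the saturated ring carbon, and it bears one hydrogen besides the group. In both members one bond breaks, O1-C8, and no bond forms between atoms that were apart. The ring opens at that bond. C3-C8 rises to a double bond, O1-C4 rises to a double bond, and C4-C3 drops to a single bond. The group stands directly on C8, one of the two atoms of the bond that breaks: silicon is the atom joined to C8 in the trimethylsilyl member, and a ring carbon is the atom joined to C8 in the 4-bromophenyl member. Each product is an open chain running O1, C4, C3, C8, an unsaturated aldehyde with C4 as its carbonyl carbon and the group still on C8, at the other end of the chain.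

The numbers compared are electronic energies in the gas phase; either member's barrier starts from the reactant at its lowest located minimum; each structure is the one optimised at B3LYP-D3(BJ)/def2-SVP, whatever the level of its energy; at 1.0 kcal/mol or less a gap counts as too close to call. The barriers at B3LYP-D3(BJ)/def2-SVP are 23.8 kcal/mol for the trimethylsilyl member and 23.8 kcal/mol for the 4-bromophenyl member, alike to the tenth and so too close to call. For the trimethylsilyl member the barrier at ωB97M-V/def2-TZVP is 26.6 kcal/mol, for the 4-bromophenyl member it is 29.3 kcal/mol; the gap is 2.7 kcal/mol, and the lower barrier is the trimethylsilyl member's. The barriers move by +2.8 kcal/mol for the trimethylsilyl member and by +5.5 kcal/mol for the 4-bromophenyl member between B3LYP-D3(BJ)/def2-SVP and ωB97M-V/def2-TZVP: the gap (the 4-bromophenyl member's barrier less the trimethylsilyl member's) goes from 0.0 kcal/mol to +2.7 kcal/mol and so moves by 2.7 kcal/mol. With 368 pairs of 264 reactions of this class counted, barriers move by 3.5 kcal/mol in the median, gaps by 0.3 kcal/mol, each taken without its sign; in eight of ten pairs the gap moves by 1.5 kcal/mol at most; among the 296 pairs with a called gap at B3LYP-D3(BJ)/def2-SVP the order is the same at ωB97M-V/def2-TZVP for 279, the other way round for none and too close to call for 17; the count takes in this pair too. Should a further pair of this class come up, take the gap at B3LYP-D3(BJ)/def2-SVP as the estimate of the gap at ωB97M-V/def2-TZVP, usually to within 1.5 kcal/mol; a single barrier is another matter: its median move, 3.5 kcal/mol, is at least twice the gap's, 0.3 kcal/mol; how true either level is lies outside these numbers. This pair's gap moves by 2.7 kcal/mol, beyond the allowance of 1.5 kcal/mol; and an order that cannot be called at B3LYP-D3(BJ)/def2-SVP is called at ωB97M-V/def2-TZVP: the lower barrier is the trimethylsilyl member's.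

How often such an estimate holds was counted on some computed cases of the class; for further cases it may hold less often.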